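`[cH:9]1[cH:6][n:4][n:11][cH:8][n:1]1.CC(=O)N[C:3](C)=[CH2:5]>>CC(=O)N[C@:3]1(C)[C@H:6]2[CH:9]=[N:1][C@H:8]([N:11]=[N:4]2)[CH2:5]1`

`[cH:9]1[cH:6][n:4][n:11][cH:8][n:1]1.C[C:3](C)=[CH2:5]>>C[C:3]1(C)[C@H:6]2[CH:9]=[N:1][C@H:8]([N:11]=[N:4]2)[CH2:5]1`

As drawn, from left to right, either reaction is a Diels-Alder reaction of an azine with an alkene or allene.

In the acetamido member and the methyl member alike, the azine is the same six-membered ring, with the atoms C9, C6, N4, N11, C8 and N1 in that sequence, so N4 and N11 are neighbours and N1 stands between C8 and C9. C6 and C8 lie opposite each other across this ring, and they are the two ring atoms that gain a bond to the alkene. The alkene in each case has a methylene end, C5, double-bonded to C3, and C3 carries one methyl group in both members. Two bonds form: C6-C3 and C8-C5. C3-C5 drops to a single bond. In the ring, C6-N4, N11-C8, C9-C6 and C8-N1 drop to single bonds, while N4-N11 and C9-N1 rise to double bonds. The one group that is changed is the other substituent on C3: the acetamido group, joined through its nitrogen, in the acetamido member, and a methyl group in the methyl member. It sits directly on C3, an atom that gains a bond. Each product is a bicycle with C6 and C8 as bridgeheads, linked by three bridges of two atoms each: C3-C5, N4-N11 and C9-N1.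

For either member a barrier is the height above the separated molecules; no structure is optimised anew for either level: the geometries are those of B3LYP-D3(BJ)/def2-SVP; the numbers compared are electronic energies in the gas phase; no lower barrier is named where the two lie within 1.0 kcal/mol. At B3LYP-D3(BJ)/def2-SVP the calculation gives 14.0 kcal/mol for the acetamido member and 16.8 kcal/mol for the methyl member; the gap is 2.8 kcal/mol, and the lower barrier is the acetamido member's. For the acetamido member the barrier at B3LYP-D3(BJ)/def2-TZVP is 18.3 kcal/mol, for the methyl member it is 20.7 kcal/mol; between the two lies a gap of 2.4 kcal/mol, the acetamido member being the lower. With the change of level the acetamido member's barrier moves by +4.3 kcal/mol and the methyl member's by +3.9 kcal/mol: the gap (the methyl member's barrier less the acetamido member's) goes from +2.8 kcal/mol to +2.4 kcal/mol and so moves by 0.4 kcal/mol. For the 406 pairs counted in this class, which 314 reactions make up, barriers move by 4.3 kcal/mol in the median, gaps by 0.6 kcal/mol, each taken without its sign; in eight of ten pairs the gap moves by 1.3 kcal/mol at most; the order that is called at B3LYP-D3(BJ)/def2-SVP, in 254 pairs, stands at B3LYP-D3(BJ)/def2-TZVP in 203, is turned round in none and is too close to call in 51; this pair is one of those counted. Should a further pair of this class come up, the gap at B3LYP-D3(BJ)/def2-TZVP is estimated as the gap at B3LYP-D3(BJ)/def2-SVP, plus or minus 1.3 kcal/mol in eight cases of ten; a barrier by itself moves by 4.3 kcal/mol in the median, at least twice as far as a gap (0.6 kcal/mol); the 1.3 kcal/mol comes from the spread of the gaps' moves and holds nothing of the error of either level. The gap of this pair moves by 0.4 kcal/mol, which lies within the 1.3 kcal/mol of eight in ten; the order of the two holds, with the acetamido member the lower at B3LYP-D3(BJ)/def2-SVP as at B3LYP-D3(BJ)/def2-TZVP.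

How often such an estimate holds was counted on some computed cases of the class; for further cases it may hold less often.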